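`Fc1ccc(-[n:7]2[n:1][n:5][c:2](-c3ccccc3)[n:9]2)cc1`

C2-N5 and N7-N1 are the two bonds that have to break in `Fc1ccc(-[n:7]2[n:1][n:5][c:2](-c3ccccc3)[n:9]2)cc1>>Fc1ccc([N-:7][N+:9]#[C:2]c2ccccc2)cc1.[N:1]#[N:5]`, and no bond has to be made between atoms that start out unbonded. The step drawn here, read from left to right, is a loss of dinitrogen from a 2,5-disubstituted tetrazole to a nitrile imine.

The reactant is built on one five-membered ring of four nitrogens and one carbon. Going round it, the atoms run N7, N1, N5, C2, N9 and back to N7. C2 is the one ring carbon, with N5 and N9 as its ring neighbours, while N7 has N1 and N9 as its ring neighbours. N7 carries a phenyl ring with a fluorine para to the ring nitrogen. C2 carries a plain phenyl ring. N1, N5 and N9 carry no substituent. The two substituted ring atoms, C2 and N7, are separated by N9 alone on one side of the ring and by N5 and N1 on the other.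

N1 and N5 are ring neighbours, and each of them is an end of one of those two bonds. Cutting both takes N1 and N5 out as a separate molecule, `[N:1]#[N:5]`, and opens what remains into the chain N7, N9, C2, which is `Fc1ccc([N-:7][N+:9]#[C:2]c2ccccc2)cc1`. In that chain, C2-N9 rises to a triple bond as drawn. N9 now bears a formal plus charge, and N7 bears a formal minus charge next to its fluorophenyl group. C2 has the triple bond and its phenyl ring. In the small molecule, N1-N5 rises to a triple bond, and N1 and N5 bear nothing else.

Counted from the reactant at its lowest located minimum: electronic energies, gas phase, geometries from B3LYP-D3(BJ)/def2-SVP throughout. +8.6 kcal/mol: by so much this step's barrier moves from B3LYP-D3(BJ)/def2-SVP, 38.5 kcal/mol, to ωB97M-V/def2-TZVP, 47.1 kcal/mol. In its class, 125 steps computed alike, the same change comes to +7.9 kcal/mol in the median and to between +6.8 kcal/mol and +9.0 kcal/mol in eight of ten: this step lies inside that span. What to allow for on a next step of this class computed alike: 1.1 kcal/mol around the barrier at B3LYP-D3(BJ)/def2-SVP with the class's median added, as in eight of ten or more of these steps. Held against this step: the sum, 46.4 kcal/mol, lies 0.7 kcal/mol from the barrier at ωB97M-V/def2-TZVP, 47.1 kcal/mol: inside the allowance.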